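Start with what hangs on the reacting atoms in `CN(C)C(=O)[C:9]1=[CH:4][C@H:2](C)[S:7](=O)(=O)[CH2:1]1>>CN(C)C(=O)[C:9](/[CH:4]=[CH:2]\C)=[CH2:1].O=[S:7]=O`: C2 carries a methyl group and one hydrogen, C1 carries two hydrogens, and S7 carries two oxygens. The step drawn here, read from left to right, is a cheletropic loss of sulfur dioxide from a 3-sulfolene to a diene. The reactant `C[C@H:2]1[CH:4]=[C:9](C(=O)N(C)C)[CH2:1][S:7]1(=O)=O` is a five-membered ring of four carbons and one sulfur. Its one carbon-carbon double bond joins C4, which carries one hydrogen, to C9, which carries the dimethylamide group. C2 is a stereocentre as drawn, and S7 stands in the ring between C2 and C1. Two molecules stand on the product side. One is the diene `CN(C)C(=O)[C:9](/[CH:4]=[CH:2]\C)=[CH2:1]`, an open chain. The other is sulfur dioxide `O=[S:7]=O`, which holds S7 and its two oxygens. C2-S7 breaks and C1-S7 breaks, and S7 keeps no bond to carbon. C2-C4 rises to a double bond, C9-C1 rises to a double bond, and C4-C9 drops to a single bond. In the diene, C1 is a methylene end. C2 is now a double-bond carbon, and the drawing puts its methyl group cis to C9 across C2-C4.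

The energies are electronic, in the gas phase; only the level of the energy changes: the geometries are those of B3LYP-D3(BJ)/def2-SVP; a reaction energy is the difference between the separate, relaxed molecules of the two sides. The reaction energy of this step is 18.3 kcal/mol at M06-2X/def2-TZVP, 19.3 kcal/mol at ωB97M-V/def2-TZVP, a shift of +1.0 kcal/mol. Among the 493 steps counted for this class, the shift has its median at +0.8 kcal/mol; +0.4 kcal/mol to +1.5 kcal/mol holds eight of ten; this step is among those counted and lies inside that span. With a further step of this class in hand, add 0.8 kcal/mol to the value at M06-2X/def2-TZVP, and the result estimates its reaction energy at ωB97M-V/def2-TZVP, allowing 0.7 kcal/mol, as far as that span reaches from the median; the margin tells how well the one level can stand in for the other in this class, not how accurate either is. This step by the rule: 18.3 kcal/mol plus 0.8 kcal/mol comes to 19.1 kcal/mol; at ωB97M-V/def2-TZVP the calculation gives 19.3 kcal/mol, a gap of 0.2 kcal/mol, inside the margin.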